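The forecaster thought of an insertion on seeing the reaction `[H]/N=[CH:6]/[C:5](=O)O.N[C:3](N)=[CH2:2]>>[H]/N=[CH:6]/[CH2:2][C:3](N)(N)[C:5](=O)O`. Partner A is `[H]/N=[CH:6]/[C:5](=O)O`, which bears C5 and C6, and partner B is `[CH2:2]=[C:3](N)N`, which bears C2 and C3. In partner A the carboxyl carbon C5 is joined by a single bond to the imine carbon C6; in partner B the carbon C3 carries two amino groups and a double bond to the methylene carbon C2. In the product C6-C2 and C5-C3 are new bonds, C5-C6 is lost and C3-C2 drops to a single bond, so the two carbons of partner B now stand between C5 and C6. The reacting atoms C5, C6, C2 and C3 form a ring of four atoms at the transition state.

The forecaster reasoned that a strong carbon-carbon single bond would have to be loosened here while the two new bonds would be only partly made. It argued that no smooth orbital pathway would be open to such an insertion. The amino groups on C3 should make C2 strongly nucleophilic, and the imine carbon C6 should be a good acceptor. The forecaster judged that this push and pull would ease the insertion, but that the lost conjugation between the imine and the carboxyl group would still make it costly. The forecaster pictured C6-C2 as the leading contact, close to a nucleophilic addition. Positive character at C3 should grow out of the same polarization, and the forecaster reasoned that C5 would move toward C3 only once that polarization had developed. C5-C3 should therefore be clearly longer than C6-C2 at the transition state. It reasoned that the transition state should lie midway between reactants and product, with the breaking bond stretched and both new bonds still short of their final lengths.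

The calculation locates a saddle point with a single imaginary frequency of 1129i cm-1, and the path runs in one stage. Which bonds carry the motion across this saddle point? C5-C3 makes up 46% of the stretching of the three forming and breaking bonds in the imaginary mode, C5-C6 makes up 42% of the stretching of the three forming and breaking bonds in the imaginary mode and C6-C2 makes up 11% of the stretching of the three forming and breaking bonds in the imaginary mode.

How long are the new contacts there? The optimised structure has a C5-C3 distance of 1.81 Å at the transition state. The forecast of 2.30 Å for C5-C3 came out 0.49 Å too long. For the other new bond the geometry shows a C6-C2 distance of 2.02 Å. The forecast of 2.05 Å for C6-C2 came out 0.03 Å too long, which counts as a hit. Set side by side, C6-C2 at the transition state, 2.02 Å, is longer than C5-C3, 1.81 Å. The forecast that C5-C3 would be clearly the longer of the two does not hold. For the bond between C5 and C6 the path opens with a C5-C6 distance of 1.51 Å at the reactant end of the path and comes to a C5-C6 distance of 1.79 Å at the transition state.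

Bond orders are Wiberg bond orders in the IAO basis and charges are IAO charges, at B3LYP-D3(BJ)/def2-SVP. On that scale the saddle point has a bond order of 0.53 for C5-C3 at the transition state, a bond order of 0.35 for C6-C2 and a bond order of 0.53 for C5-C6. The bond C3-C2, drawn double in partner B, has a bond order of 1.14 for C3-C2. At the transition state, C6-C2 is less advanced than C5-C3. Measured against the whole change from one end of the path to the other, C5-C3 stands at 59% of its change in bond order at the transition state, C6-C2 stands at 35% of its change in bond order and C5-C6 stands at 44% of its change in bond order. The forecast that C6-C2 would be the leading contact does not hold. On average the three forming and breaking bonds stand at 46% of their change in bond order, with a synchronicity of 0.86 at the transition state. The blind forecast that the transition state would be central holds: the saddle point is central.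

How do the frontier orbitals of the two partners stand? Partner B has the HOMO of partner B at -5.2 eV at B3LYP-D3(BJ)/def2-SVP and the LUMO of partner B at 1.4 eV at B3LYP-D3(BJ)/def2-SVP. Partner A has the HOMO of partner A at -7.6 eV at B3LYP-D3(BJ)/def2-SVP and the LUMO of partner A at -2.0 eV at B3LYP-D3(BJ)/def2-SVP. The gap from the HOMO of partner B to the LUMO of partner A at B3LYP-D3(BJ)/def2-SVP, 3.2 eV, is smaller than the gap from the HOMO of partner A to the LUMO of partner B at B3LYP-D3(BJ)/def2-SVP, 9.0 eV. Then comes the charge on each partner as a whole: partner B has given up 0.25 e of charge at the transition state, and partner A has taken up 0.25 e of charge at the transition state.

What remains is the energy of the step. The level is M06-2X/def2-TZVP//B3LYP-D3(BJ)/def2-SVP in the gas phase and the energies are given in electronic energy, unless something else is named; a barrier is counted from the separated molecules. What does it cost to bring the partners into this geometry? The electronic distortion energy of partner B at B3LYP-D3(BJ)/def2-SVP in the gas phase, 22.0 kcal/mol, is smaller than that of partner A, 60.8 kcal/mol. The 60.8 kcal/mol of electronic energy to distort partner A, the 22.0 kcal/mol of electronic energy to distort partner B and the electronic interaction energy of 2.3 kcal/mol between them add up to the barrier of 85.1 kcal/mol in electronic energy above the separated molecules at B3LYP-D3(BJ)/def2-SVP in the gas phase. For the step as a whole the climb comes out as a barrier in electronic energy above the separated molecules at M06-2X/def2-TZVP//B3LYP-D3(BJ)/def2-SVP in the gas phase that comes to 88.0 kcal/mol. The blind forecast of 48.0 kcal/mol for the barrier in electronic energy above the separated molecules at M06-2X/def2-TZVP//B3LYP-D3(BJ)/def2-SVP in the gas phase came out 40.0 kcal/mol too low.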